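Bonds to make and break in `C[C:3](=O)[C@@:8]1(C)[CH:7]=[CH:6][C:5](c2ccccn2)=[CH:4]1>>C[C:3](=O)[C@H:4]1[C:8](C)=[CH:7][CH:6]=[C:5]1c1ccccn1`: C3-C4 forms and C3-C8 breaks. C3 is the carbonyl carbon of the acetyl group, and it is the one atom that changes partner. All the other changes lie inside the five-membered ring, so walk round that ring.

Reactant: the ring runs C8, C7, C6, C5, C4 and back to C8. C8 is the saturated ring carbon, a quaternary centre holding the methyl group and the acetyl group. C7 and C6 share one double bond, C5 and C4 the other, so the ring is a cyclopentadiene. C4, C6 and C7 carry one hydrogen each, and C5 carries the pyridyl group, attached through the pyridine carbon next to nitrogen.

Note for later: C4 is a direct neighbour of C8. The acetyl group therefore passes from one ring carbon to the adjacent one, and it stays attached through C3 the whole way. The methyl group stays on C8, the pyridyl group stays on C5, and the hydrogen stays on C4.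

Product: C4 is now the saturated ring carbon, holding the acetyl group and its hydrogen. The ring is still five-membered and still has two double bonds, but they have shifted. C8-C7 rises to a double bond and C5-C6 rises to a double bond, while C4-C5 drops to a single bond and C6-C7 drops to a single bond. C8, with its methyl group, is now a double-bond carbon. The stereocentre of the reactant is C8, and that of the product is C4.

How high is the barrier for this acetyl shift? Each number in a solvent rests on single points at the gas-phase geometries, in electronic energy at B3LYP-D3(BJ)/def2-SVP, and is set against the gas phase; the barrier is counted from the minimum at the reactant end of the path; up to 0.5 kcal/mol counts as about the same. For the passage of C3 from C8 to C4, the calculation finds a barrier of 17.7 kcal/mol in the gas phase. The conductor-like model raises the barrier by 0.6 kcal/mol in acetonitrile and raises it by 0.4 kcal/mol in toluene: the second counts as about the same as in the gas phase. SMD raises the barrier by 0.5 kcal/mol in acetonitrile and raises it by 0.3 kcal/mol in toluene: both count as about the same as in the gas phase. For each solvent the two continuum models, the conductor-like one and SMD, give barriers within 0.5 kcal/mol of each other. Charges are IAO charges. The labelled atoms are the carbonyl carbon C3 of the acetyl group and the five ring carbons C4 to C8; at them C3-C4 forms, C3-C8 breaks, C8-C7 rises to a double bond, C5-C6 rises to a double bond, C4-C5 drops to a single bond and C6-C7 drops to a single bond. Signs aside, the labelled atoms bear about as much charge at the transition state as at the reactant end of the path. In every 100 steps computed alike whose labelled atoms bear about as much charge, signs aside, at the transition state, acetonitrile in the conductor-like model lowers the barrier in 46, raises it in 18 and leaves it about the same in 36: this step belongs to the 18 with the higher barrier; in SMD acetonitrile leaves this step's barrier about the same.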